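As drawn in `CC(=O)[N-:2]/[N+:3](C)=[N:1]/C.C1CC1[CH:4]=[CH2:7]>>CC(=O)[N:2]1[N:3](C)[N:1](C)[CH2:7][C@@H:4]1C1CC1`, an acetyl group sits on N2, one methyl group on N3 and another on N1, while a cyclopropyl group and one hydrogen sit on C4, and C7 is a methylene end. The step drawn here, read from left to right, is a 1,3-dipolar cycloaddition of an azimine to an alkene. The azimine `C/[N:1]=[N+:3](\C)[N-:2]C(C)=O` is an open chain of three nitrogens, with the formal negative charge on N2, the formal positive charge on the central atom N3, and a double bond between N3 and N1. The alkene `[CH2:7]=[CH:4]C1CC1` carries its double bond between C4 and C7. Two bonds form: N1-C7 joins the methylated end of the chain to the methylene end of the alkene, and N2-C4 joins the acetylated end of the chain to the carbon that bears the cyclopropyl group. N1-N3 drops to a single bond, and C7-C4 drops to a single bond. The product `CC(=O)[N:2]1[C@@H:4](C2CC2)[CH2:7][N:1](C)[N:3]1C` is a neutral saturated ring of three nitrogens and two carbons, with C4 drawn as a stereocentre of one configuration. The transition state is exo, and at this saddle point the reacting atoms form a ring of five atoms. A barrier is counted from the separated molecules; every structure stays as optimised in the gas phase; a solvent model changes the energy alone; the level is B3LYP-D3(BJ)/def2-SVP throughout, and the kind of energy is electronic. This step's barrier is 5.2 kcal/mol in the gas phase and 8.8 kcal/mol in a conductor-like polarizable continuum model of acetonitrile, a shift of +3.6 kcal/mol with the change of medium. In the class as counted, 203 steps, the median shift of the barrier is +4.1 kcal/mol; eight of ten lie between +1.7 kcal/mol and +6.3 kcal/mol; this step is one of the counted; it lies within that span. As for a further step of this class, add 4.1 kcal/mol to its barrier in the gas phase to estimate the one in the conductor-like model of acetonitrile; the margin on that is 2.4 kcal/mol (so far does the span reach from its median); what the margin covers is the shift's spread among the counted steps, not a model's error; the margin of this class is larger than half of its median shift (2.4 kcal/mol against 4.1 kcal/mol): in eight of ten counted steps the barrier shifts the same way, by +1.7 kcal/mol at one end and +6.3 kcal/mol at the other. This step's barrier by the rule is 5.2 kcal/mol plus 4.1 kcal/mol, which is 9.3 kcal/mol; in the conductor-like model of acetonitrile the calculation finds 8.8 kcal/mol; the two lie 0.5 kcal/mol apart, inside the margin; the barrier in the gas phase, left as it is, lies 3.6 kcal/mol from the value computed in the conductor-like model of acetonitrile. With the geometries unchanged, a better level, ωB97M-V/def2-TZVP, gives this step a gas-phase barrier of 12.4 kcal/mol.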